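We begin at the board with two molecules and their frontier orbitals. Partner A is `[O-:8][N+:9]#[C:4]Cl`, which bears C4, O8 and N9, and partner B is `CC(C)(C)[C:3](=[S:7])c1ncco1`, which bears C3 and S7. The calculation places the HOMO of partner A at -7.2 eV at B3LYP-D3(BJ)/def2-SVP, together with the LUMO of partner A at -0.7 eV at B3LYP-D3(BJ)/def2-SVP. For partner B we have the HOMO of partner B at -6.0 eV at B3LYP-D3(BJ)/def2-SVP, together with the LUMO of partner B at -2.8 eV at B3LYP-D3(BJ)/def2-SVP. Which pairing of a filled orbital with an empty one lies closer? The gap from the HOMO of partner B to the LUMO of partner A at B3LYP-D3(BJ)/def2-SVP, 5.3 eV, is larger than the gap from the HOMO of partner A to the LUMO of partner B at B3LYP-D3(BJ)/def2-SVP, 4.4 eV.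

Now we write out the step itself: `Cl[C:4]#[N+:9][O-:8].CC(C)(C)[C:3](c1ncco1)=[S:7]>>CC(C)(C)[C@:3]1(c2ncco2)[O:8][N:9]=[C:4](Cl)[S:7]1`.

As drawn, from left to right, this step is a 1,3-dipolar cycloaddition of a nitrile oxide to a thiocarbonyl group.

What has to change? We read it off the drawing. C4-S7 forms, and O8-C3 forms, so two bonds form and a ring closes. The product carries a five-membered ring. S7-C3 drops to a single bond, and C4-N9 goes from a triple bond as drawn to a double bond. C3 carries a tert-butyl group and an oxazole ring, while C4 carries chlorine. Do the two new bonds grow at one pace, or does one run ahead? And how far along is the path at the saddle point?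

At the transition state, the reacting atoms form a ring of five atoms. The optimised structure has lengths of 2.45 Å for C4-S7 and 2.65 Å for O8-C3 at the transition state. The path ends with C4-S7 at 1.76 Å at the product end of the path and O8-C3 at 1.45 Å.

To put a measure on progress, we fix our terms: by bond order is meant the Wiberg bond order in the IAO basis, by charge the IAO charge, at B3LYP-D3(BJ)/def2-SVP. With that settled, C4-S7 has made 23% of its change in bond order at the transition state, and O8-C3 has made 13% of its change in bond order. Along the path O8-C3 lags behind C4-S7. The bonds being weakened show a bond order of 2.09 for C4-N9 at the transition state and a bond order of 1.59 for S7-C3. The saddle point is early, and along the path the bonds change in one stage.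

Does either partner hand electrons to the other by this point? We find a net charge of -0.01 e on partner A at the transition state and a net charge of 0.01 e on partner B at the transition state.

How high is the climb? For the energies we now adopt one convention: what follows is electronic energy at ωB97M-V/def2-TZVP on geometries from B3LYP-D3(BJ)/def2-SVP in the gas phase wherever nothing else is named, with each barrier counted from the separated molecules. On that footing we reach a barrier of 1.3 kcal/mol in electronic energy above the separated molecules at ωB97M-V/def2-TZVP//B3LYP-D3(BJ)/def2-SVP in the gas phase. Our second starting point is the complex, and there we have a barrier of 7.1 kcal/mol in electronic energy above the complex of the two partners at ωB97M-V/def2-TZVP//B3LYP-D3(BJ)/def2-SVP in the gas phase.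

What does it cost to bend each partner into shape? The electronic distortion energy of partner A at B3LYP-D3(BJ)/def2-SVP in the gas phase, 7.7 kcal/mol, is larger than that of partner B, 1.7 kcal/mol. Opposite these costs we write an electronic interaction energy of -13.1 kcal/mol between the two distorted partners at the transition state at B3LYP-D3(BJ)/def2-SVP in the gas phase.

Where does the step end? The calculation arrives at a reaction energy of -54.8 kcal/mol in electronic energy between the separate, relaxed molecules of the two sides at ωB97M-V/def2-TZVP//B3LYP-D3(BJ)/def2-SVP in the gas phase.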